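What the forecaster could see were the two drawn molecules, the product, and the bonds that change; what it could not see was any energy, length or bond order from the calculation. The reaction is `C/[N+:7]([CH2-:1])=[CH:2]\C#N.CO[C:4]#[C:8]C>>CO[C:4]1=[C:8](C)[CH2:1][N:7](C)[C@@H:2]1C#N`, and partner A is `[CH2-:1]/[N+:7](C)=[CH:2]/C#N`, which bears C1, C2 and N7, and partner B is `C[C:8]#[C:4]OC`, which bears C4 and C8. As drawn, C1 is an unsubstituted methylene carbon with a formal negative charge, N7 carries a methyl group and a formal positive charge, and C2 carries the cyano group. In the alkyne, C4 carries the methoxy group and C8 a methyl group. C2-C4 forms and C1-C8 forms, so a five-membered ring closes in the product.

The forecaster reasoned that the cyano group would draw charge away from C2 and leave C1 as the nucleophilic end of the ylide. It reasoned that the methoxy group would push density toward C8 and leave C4 as the electrophilic carbon of the alkyne. The required pairing would then join two nucleophilic carbons at C1 and C8, and the forecaster judged this a mismatch of charges. The forecaster thought that a triple bond should be a reluctant reaction partner and that the cyano group should dampen the ylide. From these three points a raised barrier was expected. On the geometry, the forecaster argued that the opposed preferences of the two new bonds should keep either from running away from the other. It expected the bond at the open methylene carbon to be the shorter of the two, with the bond at the cyano-bearing carbon expected to be the longer. The forecaster concluded that the transition state should sit midway along the path.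

The geometry of the saddle point comes first. The optimised structure has a single imaginary frequency of 312i cm-1, and within that mode C2-C4 makes up 48% of the stretching of the two forming bonds in the imaginary mode. At the cyano-bearing end the structure shows a C2-C4 distance of 2.38 Å at the transition state. For this contact, the forecast of 2.45 Å for C2-C4 was 0.07 Å too long, which counts as a hit. At the methylene end the same structure has a C1-C8 distance of 2.49 Å. The forecast of 2.25 Å for C1-C8 was 0.24 Å too short. Placed side by side, C1-C8 at the transition state, 2.49 Å, is longer than C2-C4, 2.38 Å.

How far the bonds have changed needs a definition: charges are IAO charges and bond orders are Wiberg bond orders in the IAO basis, at B3LYP-D3(BJ)/def2-SVP. By that count C2-C4 has made 21% of its change in bond order at the transition state, and C1-C8 has made 20% of its change in bond order. The triple bond of partner B stands at a C4-C8 bond order of 2.46, and the ylide keeps a C1-N7 bond order of 1.42. The analysis of the path adds a synchronicity of 0.97 at the transition state, and along the path C2-C4 and C1-C8 change together. Regarding the position of the saddle point along the path, the blind forecast that the transition state would be central does not hold: this is an early transition state.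

The transfer of charge between the two molecules can be stated as well: partner A has given up 0.10 e of charge at the transition state. On the frontier orbitals, the gap from the HOMO of partner A to the LUMO of partner B at B3LYP-D3(BJ)/def2-SVP, 6.7 eV, is larger than the gap from the HOMO of partner B to the LUMO of partner A at B3LYP-D3(BJ)/def2-SVP, 4.7 eV.

The energies remain, and their convention has to be fixed beforehand: the level is ωB97X-D/def2-TZVP//B3LYP-D3(BJ)/def2-SVP in the gas phase and the energies are given in electronic energy, unless something else is named; a barrier is counted from the complex of the two partners. Between the two ends, the path spans a reaction energy of -75.5 kcal/mol in electronic energy between the minima at the two ends of the path at ωB97X-D/def2-TZVP//B3LYP-D3(BJ)/def2-SVP in the gas phase. The medium was varied too: going from the gas phase to the SMD (solvation model based on density) continuum model of acetonitrile at B3LYP-D3(BJ)/def2-SVP, in electronic energy, moves the barrier, counted from the complex of the two partners, by 0.1 kcal/mol, which counts as about the same. Two other functionals applied to the same structures return a 9.2 kcal/mol barrier in electronic energy above the complex of the two partners at PBE0-D3(BJ)/def2-TZVP//B3LYP-D3(BJ)/def2-SVP in the gas phase and a 10.1 kcal/mol barrier in electronic energy above the complex of the two partners at ωB97M-V/def2-TZVP//B3LYP-D3(BJ)/def2-SVP in the gas phase. The climb to the saddle point comes out as a 12.5 kcal/mol barrier in electronic energy above the complex of the two partners at ωB97X-D/def2-TZVP//B3LYP-D3(BJ)/def2-SVP in the gas phase. Against that figure, the blind forecast of 20.0 kcal/mol for the barrier in electronic energy above the complex of the two partners at ωB97X-D/def2-TZVP//B3LYP-D3(BJ)/def2-SVP in the gas phase was 7.5 kcal/mol too high.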